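What could the forecaster see, and what could it not? It could see the two structures and the bonds that change, and it could see no number of the calculation. The step as drawn is `Br[c:8]1o[cH:1][cH:2][cH:9]1.O=C/[CH:4]=[CH:6]/c1ccco1>>O=C[C@@H:4]1[C@@H:1]2O[C@@:8](Br)([CH:9]=[CH:2]2)[C@H:6]1c1ccco1`. The step drawn here, read from left to right, is a Diels-Alder reaction. Partner A is `Br[c:8]1[cH:9][cH:2][cH:1]o1`, which bears C1, C2, C8 and C9, and partner B is `O=C/[CH:4]=[CH:6]/c1ccco1`, which bears C4 and C6.

Read the structures with care. Partner A is a five-membered ring with one oxygen. C8 and C1 are the two ring carbons joined to that oxygen; C8 carries the bromine and C1 carries a hydrogen. C9 and C2 complete the ring. Partner B has a carbon-carbon double bond, C6-C4: C4 carries the formyl group and C6 carries the furyl group. Two bonds form, C8-C6 and C1-C4, and the ring oxygen ends up as a bridge between C1 and C8. In the product C9-C2 rises to a double bond, C8-C9 drops to a single bond, C2-C1 drops to a single bond and C6-C4 drops to a single bond.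

Three things have to be known: how high the barrier is, how long the two forming bonds are at the saddle point, and where that saddle point lies on the path. The forecaster reasoned that partner A would have to give up the stabilization of its furan ring on the way up. Even with the formyl group on partner B, the barrier should stay above that of an ordinary open-chain diene. The forecaster reasoned that joining C8 to C6 would be costly, because it would pair two substituted carbons. C8 was thought to be the harder end, since it would become a quaternary bridgehead. The forecaster expected C1-C4 to be the more advanced bond, because C1 would bring only a hydrogen and the formyl group on C4 would polarize the alkene; the second reason was mistaken, since that polarization makes C6, not C4, the electrophilic end. On the forecaster's reasoning, C8-C6 should lag noticeably behind and should stay stretched at the saddle point. The forecaster concluded that the furan ring and the pairing at C8-C6 would set the barrier, and that the saddle point would lie roughly midway along the path.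

Is there one saddle point between the two sides at all? The optimised structure has a single imaginary frequency of 518i cm-1, and the path has a single stage.

So how high is it? Unless the sentence names something else, read every energy as electronic energy at ωB97M-V/def2-TZVP on geometries from B3LYP-D3(BJ)/def2-SVP in the gas phase and every barrier as measured from the separated molecules. For this step the calculation gives a 19.8 kcal/mol barrier at ωB97M-V/def2-TZVP//B3LYP-D3(BJ)/def2-SVP in the gas phase, in electronic energy, above the separated molecules. The blind forecast of 26.0 kcal/mol for the barrier in electronic energy above the separated molecules at ωB97M-V/def2-TZVP//B3LYP-D3(BJ)/def2-SVP in the gas phase proved 6.2 kcal/mol too high. What does the step return once the bonds are made? Next comes a reaction energy of -10.8 kcal/mol at ωB97M-V/def2-TZVP//B3LYP-D3(BJ)/def2-SVP in the gas phase, in electronic energy, between the separate, relaxed molecules of the two sides.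

Now the geometry, one bond at a time. What separates the carbon bearing the bromine from the carbon bearing the furyl group? The optimised structure has C8-C6 at 2.05 Å at the transition state. The forecast of 2.45 Å for C8-C6 proved 0.40 Å too long. And the other pair? The computed geometry holds C1-C4 at 2.13 Å. The forecast of 2.15 Å for C1-C4 proved 0.02 Å too long, which counts as a hit.

A distance at the saddle point needs its end point beside it. At the other end of the path stand C8-C6 at 1.58 Å at the product end of the path and C1-C4 at 1.58 Å.

Which frontier orbitals lie closer? The gap from the HOMO of partner A to the LUMO of partner B at B3LYP-D3(BJ)/def2-SVP, 4.0 eV, is smaller than the gap from the HOMO of partner B to the LUMO of partner A at B3LYP-D3(BJ)/def2-SVP, 6.2 eV. Charge and bond order need a definition before they can be read: bond orders are Wiberg bond orders in the IAO basis and charges are IAO charges, at B3LYP-D3(BJ)/def2-SVP. Which way does charge move? Partner A has given up 0.14 e of charge at the transition state, and partner B has taken up 0.14 e of charge at the transition state.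

How much of each new bond exists at the saddle point? The calculation finds C8-C6 with a bond order of 0.47 at the transition state and C1-C4 with a bond order of 0.43. And the old framework? The ring of partner A shows C9-C2 with a bond order of 1.61, C8-C9 with a bond order of 1.21 and C2-C1 with a bond order of 1.24. The alkene of partner B shows C6-C4 with a bond order of 1.28.

How far have the forming bonds come? C8-C6 stands at 51% of its change in bond order, and C1-C4 stands at 46% of its change in bond order. The two forming bonds have made 48% of their change in bond order on average, with a synchronicity of 0.95 at the transition state. On the place of the saddle point along the path, the blind forecast that the transition state would be central holds: this is a central transition state.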